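For the step `[H]/[N:1]=[C:3](/[CH:4]=[C:6](N)N)[NH:2]C>>C[NH:2][C:6](N)(N)[CH:4]=[C:3]=[NH:1]`, what barrier do two kinds of calculation on one set of geometries give, and what allowance does that leave for a next step of its class?

The bond N2-C6 has to be made and the bond N2-C3 broken. By its class are meant the steps of two public data sets, computed anew, that share its pattern of bonds formed, broken and changed in order between the same elements.

The reactant `[H]/[N:1]=[C:3](/[CH:4]=[C:6](N)N)[NH:2]C` is a neutral open chain with no ring. Its centre is C3, an amidine carbon, which carries N1 by a double bond, N2 by a single bond and C4 by a single bond. N1 bears one hydrogen. N2 bears one hydrogen and the methyl group. C4 bears one hydrogen and is joined to C6 by a double bond. C6 bears two amino groups. The chain of carbons therefore runs from C3 over C4 to C6, and C6 stands two bonds away from C3. The step takes N2 off C3 and puts it on C6, and N2 keeps its hydrogen and its methyl group on the way. No atom enters or leaves, so reactant and product are isomers.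

The product is `C[NH:2][C:6](N)(N)[CH:4]=[C:3]=[NH:1]`, a ketenimine. The new bond is N2-C6, and C6 now bears three nitrogens, N2 and the two amino groups, beside C4. C6-C4 drops to a single bond. C3-C4 rises to a double bond. C3 has lost its nitrogen substituent N2 and now bears C4 and N1, each by a double bond. C3-N1 is drawn as a double bond on both sides.

At the saddle point four of the five labelled atoms form a ring, namely N2, C3, C4 and C6, and the bond C3-N1 lies outside it.

Gas phase, electronic energies, barriers from the minimum at the reactant end of the path; the geometries come from B3LYP-D3(BJ)/def2-SVP. From B3LYP/def2-SVP to B3LYP-D3(BJ)/def2-SVP this step's barrier goes from 55.3 kcal/mol to 54.6 kcal/mol: by -0.7 kcal/mol. The class's own record, 181 steps computed alike: a median move of -0.4 kcal/mol, eight of ten from -1.1 kcal/mol to +0.1 kcal/mol: this step lies inside that span. The class's median move, -0.4 kcal/mol, is small: what counts on a next step of this class computed alike is the allowance: the barrier at B3LYP/def2-SVP with the median added came within 0.7 kcal/mol of the barrier at B3LYP-D3(BJ)/def2-SVP in eight of ten or more of these steps. For this step the sum is 54.9 kcal/mol and the barrier at B3LYP-D3(BJ)/def2-SVP 54.6 kcal/mol: 0.3 kcal/mol apart, within the allowance; taken as it is, the barrier at B3LYP/def2-SVP misses that at B3LYP-D3(BJ)/def2-SVP by 0.7 kcal/mol; this step is one of the 181 steps counted.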